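Formyl member: `[CH2:1]=[CH:3][CH:5]=[O:7].C1C[CH:9]=[CH:2]1>>C1C[C@@H:9]2[O:7][CH:5]=[CH:3][CH2:1][C@H:2]12`. Trifluoroacetyl member: `FC(F)(F)[C:5]([CH:3]=[CH2:1])=[O:7].C1C[CH:9]=[CH:2]1>>FC(F)(F)[C:5]1=[CH:3][CH2:1][C@@H:2]2CC[C@@H:9]2[O:7]1`. As drawn, from left to right, either reaction is a hetero-Diels-Alder reaction of a heterodiene with an alkene.

One change separates the two structures: the group on C3 is formyl in the formyl member and trifluoroacetyl in the trifluoroacetyl member. Atom by atom, C5 carries a hydrogen in the formyl member and a trifluoromethyl group in the trifluoroacetyl member. So the trifluoromethyl group sits directly on C5, an inner carbon of the heterodiene. C5 forms no new bond itself, but it is bonded to O7, which does. The rest of the drawing is shared. The heterodiene is the four-atom chain C1, C3, C5, O7: acrolein in the formyl member, its trifluoromethyl ketone in the trifluoroacetyl member. The alkene partner in both is cyclobutene, with C2 and C9 as its double-bonded carbons. Two bonds form in both reactions: C1-C2 and O7-C9. No sigma bond breaks. C1-C3 drops to a single bond, C5-O7 drops to a single bond, C2-C9 drops to a single bond, and C3-C5 rises to a double bond. Each product is a bicycle: a ring of six atoms, C1, C3, C5, O7, C9 and C2, fused along C2-C9 to the four-membered ring left from cyclobutene.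

The level B3LYP-D3(BJ)/def2-SVP and the gas phase apply to every barrier here; a barrier means, for both members, the height above the separated molecules; at 1.0 kcal/mol or less a gap counts as too close to call; the geometries come from B3LYP-D3(BJ)/def2-SVP for both kinds of energy, the harmonic frequencies from the same level; zero-point-corrected means that the zero-point energy of the harmonic vibrations is added to the electronic energy. Each member's transition state is the exo one; the endo paths are not compared here. The formyl member comes to a barrier of 14.7 kcal/mol in electronic energy, the trifluoroacetyl member to one of 9.9 kcal/mol; the trifluoroacetyl member's is the lower by 4.8 kcal/mol. In the zero-point-corrected energy the calculation gives 16.8 kcal/mol for the formyl member and 11.7 kcal/mol for the trifluoroacetyl member: the trifluoroacetyl member has the lower barrier, by 5.1 kcal/mol. The change from electronic energy to the zero-point-corrected energy moves the formyl member's barrier by +2.1 kcal/mol and the trifluoroacetyl member's by +1.8 kcal/mol; the gap between the two, counted as the trifluoroacetyl member's barrier less the formyl member's, changes from -4.8 kcal/mol to -5.1 kcal/mol, by 0.3 kcal/mol. For the 110 pairs counted in this class, which 138 reactions make up, by size, the median move is 1.7 kcal/mol for a barrier and 0.2 kcal/mol for a gap, and eight gaps of ten move by 0.2 kcal/mol or less; counted over the 65 pairs whose gap is called in electronic energy: the same order in the zero-point-corrected energy in 64, the other order in none, too close to call in 1; the count takes in this pair too. If a further pair of this class is in question, carry the gap over from electronic energy to the zero-point-corrected energy unchanged and allow 0.2 kcal/mol, which covers eight cases of ten; the barriers themselves move at least twice as far: 1.7 kcal/mol in the median against 0.2 kcal/mol; these numbers are on the change of the kind of energy alone, not on how true the harmonic treatment is. For this pair the gap's move is 0.3 kcal/mol: beyond the 0.2 kcal/mol that covers eight cases of ten; the order of the two holds, with the trifluoroacetyl member the lower in electronic energy as in the zero-point-corrected energy.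

How often such an estimate holds was counted on some computed cases of the class; for further cases it may hold less often.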